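For the step `C[C:4](C)=[N+:3](c1ccccc1)[BH3-:5]>>C[CH:4](C)[N:3](c1ccccc1)[BH2:5]`, the bonds to be made and broken are H5-C4, which forms, and B5-H5, which breaks. The step drawn here, read from left to right, is a hydride shift from boron to carbon in the Lewis adduct of a borane and an imine. The step starts from the Lewis adduct of the borane and the imine, and the B-N bond stays; the saddle point and the path are computed here for that adduct alone, in the gas phase. In the reactant, N3 carries three substituents: the phenyl ring, the boron atom B5 and the carbon atom C4, to which it is joined by a double bond. The drawing places a formal positive charge on N3 and a formal negative charge on B5. C4 is the imine carbon and bears two methyl groups. B5 bears three hydrogen atoms, and H5 is one of them. B5 and C4 are both attached to N3 and share no direct bond, so H5 passes between two atoms separated by N3. In the product, C4 bears the former H5 beside its two methyl groups, giving an isopropyl group on N3, and C4-N3 drops to a single bond. B5 now bears two hydrogen atoms, both formal charges are gone, and N3 is a neutral amine nitrogen with three single bonds. Counted from the reactant at its lowest located minimum: electronic energies, gas phase, geometries from B3LYP-D3(BJ)/def2-SVP throughout. This step's barrier reads 25.9 kcal/mol at B3LYP-D3(BJ)/def2-SVP and 26.1 kcal/mol at B3LYP-D3(BJ)/def2-TZVP, a move by +0.2 kcal/mol. Eight of ten of the 108 steps of its class computed alike show a move between -0.4 kcal/mol and +0.7 kcal/mol, with a median of +0.3 kcal/mol: this step lies inside that span. In the median the class hardly moves, by +0.3 kcal/mol: what matters is the allowance; the barrier at B3LYP-D3(BJ)/def2-TZVP of a next step computed alike is estimated by its barrier at B3LYP-D3(BJ)/def2-SVP with the class's median added, give or take 0.7 kcal/mol: in eight of ten cases or more a counted step stayed within the allowance. Left as it stands, this step's 25.9 kcal/mol at B3LYP-D3(BJ)/def2-SVP lies 0.2 kcal/mol from its barrier at B3LYP-D3(BJ)/def2-TZVP; with the median added the sum reads 26.2 kcal/mol and misses by 0.1 kcal/mol: within the allowance. This step is itself among the 108 steps counted.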